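Two bonds have to be made in `O=[C:5]=[C:1](Cl)Cl.CC(=O)[C:8]#[C:7][Si](C)(C)C>>CC(=O)[C:8]1=[C:7]([Si](C)(C)C)[C:5](=O)[C:1]1(Cl)Cl`, C1-C8 and C5-C7, and none has to be broken. As drawn, from left to right, this step is a [2+2] cycloaddition of a ketene with an alkyne to a cyclobutenone. The ketene is dichloroketene: C5 carries a doubly bonded oxygen and is joined by a double bond to C1, and C1 bears two chlorine atoms. The alkyne has a triple bond between C7 and C8, with a trimethylsilyl group on C7 and an acetyl group on C8, whose carbonyl carbon is attached directly to the triple bond. None of the four reacting carbons carries a hydrogen. As drawn, the chlorine-bearing C1 is joined to the acetyl-bearing C8, and the carbonyl carbon C5 to the silyl-bearing C7. C1-C5 drops to a single bond, and C7-C8 drops to a double bond. New in the product is a four-membered carbon ring, in which C5 is a ring ketone carbon, C1 a saturated ring carbon with its two chlorine atoms, and C7 and C8 the two ends of the ring double bond. Geometries from B3LYP-D3(BJ)/def2-SVP; on them electronic energies in the gas phase, barriers from the separated molecules. Between B3LYP-D3(BJ)/def2-SVP and B3LYP-D3(BJ)/def2-TZVP this step's barrier moves by +4.6 kcal/mol: from 6.2 kcal/mol to 10.8 kcal/mol. In its class the 102 steps computed alike have a median move of +3.0 kcal/mol; eight of ten moves range from +2.2 kcal/mol to +4.3 kcal/mol: this step lies over the upper end of that span. Take what B3LYP-D3(BJ)/def2-SVP gives for the barrier of a next step computed alike, add the class's median, and the result estimates the B3LYP-D3(BJ)/def2-TZVP barrier within an allowance of 1.3 kcal/mol: for eight of ten or more of the counted steps the allowance was enough. Left as it stands, this step's 6.2 kcal/mol at B3LYP-D3(BJ)/def2-SVP lies 4.6 kcal/mol from its barrier at B3LYP-D3(BJ)/def2-TZVP; counting the median in, the sum is 9.2 kcal/mol, the distance 1.6 kcal/mol: outside the allowance. The 102 steps counted include this step.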